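A: Here is the structure: `c1c(Oc2ccc(cc2)N2[C@@H](CCC2)CC(O)=O)[c:8]([c:5]([cH:1]c1)-[c:2]1[c:6]([F:9])ccc(OC)[cH:7]1)[CH3:4]`. Start at the acid end with me.

B: The carboxylic acid hangs on a methylene group, and that methylene joins a stereocentre of a pyrrolidine ring. The ring nitrogen carries a benzene ring, and across that benzene ring an ether oxygen leads to a second benzene ring, at the carbon beside C8. C8 sits beside C5, and C5 is bonded to C2 of a third benzene ring, which carries a methoxy group on the carbon beside C7.

A: What does C2-C5 do?

B: The motion is the passage of two linked aromatic rings through a common plane.

A: What flanks that bond?

B: Next to the axis, C8 bears a methyl group, C1 bears a hydrogen, C6 bears a fluorine and C7 bears a hydrogen.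

A: Where do the figures come from?

B: Behind structures and energies stands OrbMol v2, a neural network potential.

A: The forecaster reasoned that the passage with the fluorine on C6 against the hydrogen on C1, and the hydrogen on C7 against the methyl group on C8, was the easier of the two, as each ortho substituent met only a hydrogen, whereas the other passage would push fluorine and methyl toward each other. The methyl group looked like the main obstacle to the forecaster, its hydrogens, H4 among them, having to crowd H7 on C7, and that single contact was judged to cost most of the barrier. Fluorine seemed small to the forecaster, its contact with H1 cheaper, with a little electrostatic relief from a positively polarised aryl hydrogen facing it. Both contacts had to be borne at once, the forecaster added, so the central bond should stretch and the rings should bend. The aryloxy group beside C8 was taken to buttress the methyl group and keep it from leaning away, which should push the barrier up a little, while the methoxy group was judged too remote to do much beyond slightly polarising H7, and the distant pyrrolidine acid was expected to matter little. Summing a methyl-against-hydrogen cost and a fluorine-against-hydrogen cost, then allowing for relaxation and buttressing, gave the forecaster a single figure for the barrier. For the start, the forecaster pictured the rings well twisted, with conjugation opposing full perpendicularity.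

B: Which way round did the path go?

A: At the saddle point C6 faces C1 and C7 faces C8. The passage with C6 facing C8 was not computed.

B: And the cost?

A: The scale is gas-phase electronic energy, from the starting form, except where stated. The path crosses a saddle point 12.8 kcal/mol above the start in electronic energy, and this step carries a barrier of 14.4 kcal/mol in free energy at 298 K, low modes treated after Grimme. The path started from a single initial conformer.

B: How did the forecast of the barrier fare?

A: On the barrier in electronic energy the forecaster named 8.5 kcal/mol, which is 4.3 kcal/mol too low.

B: And the end of the path?

A: End minus start comes to 0.6 kcal/mol in electronic energy, and the two count as level. The free energy of the step at 298 K comes to -0.3 kcal/mol.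

B: What stands behind these energies?

A: The potential stands in for ωB97M-V with def2-TZVPD.

B: How do the rings turn?

A: The twist of one ring against the other moves from about 60° through 3° at the saddle point to about 65°. The forecast of 60° for the twist at the start met the computed value.

B: And the contacts?

A: At the transition state, where C6 meets C1, F9···H1 is down to 1.92 Å. At the saddle point, where C7 meets C8, H7···H4 is down to 1.86 Å. C2-C5 goes from 1.49 Å through 1.51 Å at the transition state to 1.49 Å.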